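`[N-:2]=[N+:6]=[O:4].CC(=O)[C:1]1=[CH:8]CCCC1>>CC(=O)[C@:1]12CCCC[C@H:8]1[O:4][N:6]=[N:2]2`

`[N-:2]=[N+:6]=[O:4].CO[C:1]1=[CH:8]CCCC1>>CO[C@:1]12CCCC[C@H:8]1[O:4][N:6]=[N:2]2`

The two reactions drawn here belong to one class: read from left to right, each is a 1,3-dipolar cycloaddition of nitrous oxide to an alkene.

Both reactions start from nitrous oxide, a chain of three atoms with N2 at one end, N6 in the middle and O4 at the other end; N2 carries the negative formal charge and N6 the positive one. The alkene partner in each is a six-membered carbon ring with one double bond, C8-C1. C8 carries a hydrogen, C1 carries a substituent, and the other four ring atoms are methylene groups. Two new bonds form: O4-C8 closes at one end of the chain and N2-C1 at the other. C8-C1 drops to a single bond, O4-N6 drops to a single bond, and no bond breaks as drawn. The one group that is changed is the substituent on C1. In the acetyl member it is an acetyl group, joined through its carbonyl carbon; in the methoxy member it is a methoxy group, joined through its oxygen. Either way it sits directly on C1, an atom that gains a bond to N2. Each product is a fused bicycle: the six-membered carbon ring stays, and a new five-membered ring of C1, C8, O4, N6 and N2 shares the C8-C1 bond with it.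

Both members' barriers are counted from the separated molecules; every barrier below is an electronic energy in the gas phase; which barrier is the lower is said only for gaps over 1.0 kcal/mol; both levels are asked on one set of geometries, optimised at B3LYP-D3(BJ)/def2-SVP.

The barriers at M06-2X/def2-TZVP are 33.7 kcal/mol for the acetyl member and 36.6 kcal/mol for the methoxy member, a gap of 2.9 kcal/mol with the acetyl member as the lower.

The acetyl member's barrier stands at 30.1 kcal/mol and the methoxy member's at 33.3 kcal/mol at ωB97M-V/def2-TZVP; the gap is 3.2 kcal/mol, and the lower barrier is the acetyl member's.

Between M06-2X/def2-TZVP and ωB97M-V/def2-TZVP the two barriers move by -3.6 kcal/mol (the acetyl member) and -3.3 kcal/mol (the methoxy member); taken as the methoxy member's barrier less the acetyl member's, the gap is +2.9 kcal/mol at M06-2X/def2-TZVP and +3.2 kcal/mol at ωB97M-V/def2-TZVP, a move of 0.3 kcal/mol.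

Taking the counted pairs of the class together, 107 pairs of 124 reactions, 3.0 kcal/mol is the median size of a barrier's move and 0.2 kcal/mol that of a gap's; eight of ten gaps move by 0.3 kcal/mol or less; 56 of the pairs have a gap that is called at M06-2X/def2-TZVP: at ωB97M-V/def2-TZVP the order is kept in 52 of these, turned round in none and too close to call in 4; this pair is among those counted.

When a further pair of the class is taken up, the gap at ωB97M-V/def2-TZVP is estimated as the gap at M06-2X/def2-TZVP, plus or minus 0.3 kcal/mol in eight cases of ten; a single barrier is another matter: its median move, 3.0 kcal/mol, is at least twice the gap's, 0.2 kcal/mol; the 0.3 kcal/mol comes from the spread of the gaps' moves and holds nothing of the error of either level.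

Here the gap moves by 0.3 kcal/mol and so lies within the 0.3 kcal/mol that eight of ten keep; the order of the two holds, with the acetyl member the lower at M06-2X/def2-TZVP as at ωB97M-V/def2-TZVP.

How often such an estimate holds was counted on some computed cases of the class; for further cases it may hold less often.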